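Question: for the step `NC1C(=O)[O:7][C:2]([CH2:1]O)=[CH:3]1>>NC1C(=O)[O+:7]=[C-:2][CH:3]1[CH2:1]O`, what did a forecast made from the structures alone say about the barrier, the lengths of the two changing bonds and the look of the transition state, and what does the calculation give?

The forecaster could see the drawn structures, the list of bonds that change, the level and the medium. It saw no energy, no length and no bond order. The structures say this much. In the reactant `NC1[CH:3]=[C:2]([CH2:1]O)[O:7]C1=O` the hydroxymethyl carbon C1 is attached to C2, the ring carbon that also carries the ring oxygen O7 and a double bond to C3. In the product `NC1C(=O)[O+:7]=[C-:2][CH:3]1[CH2:1]O` the hydroxymethyl group stands on C3. So C1-C2 breaks and C1-C3 forms, and the three carbon atoms make up a ring of three at the transition state. C2 is left with two neighbours and is drawn with a negative formal charge next to a positive O7.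

The forecaster reasoned that the product, a divalent carbon supported only by the lone pair of the ring oxygen, would lie high above the reactant. It expected the way back to cost comparatively little. The forward barrier should then be the energy of reaction with that reverse barrier on top. The forecaster inferred from the climb that the transition state would be late. The migrating carbon was pictured as bridging C2 and C3, and its bond to C3 should already be the tighter one while the bond to C2 would be the more stretched one.

Now the calculation, beginning with geometry. The new bond ends as C1-C3 at 1.53 Å at the product end of the path, and at the saddle point the calculation gives C1-C3 at 1.94 Å at the transition state. On this length: the forecast of 1.75 Å for C1-C3 was 0.19 Å too short. The bond that is given up starts as C1-C2 at 1.50 Å at the reactant end of the path, and the saddle point has C1-C2 at 1.86 Å at the transition state. On this length: the forecast of 2.05 Å for C1-C2 was 0.19 Å too long.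

The next question is how far the bonds have come. For this, the bond orders are of Wiberg's kind, in the IAO basis and the charges are IAO charges, at B3LYP-D3(BJ)/def2-SVP. The calculation gives a bond order of 0.45 for C1-C3 at the transition state and a bond order of 0.48 for C1-C2. In terms of progress, C1-C3 has covered 47% of the way to its product bond order, and C1-C2 has covered 53% of the way to its product bond order. On average, the two forming and breaking bonds have made 50% of their change in bond order on average. On the position of the saddle point: the blind forecast that the transition state would be late does not hold: the saddle point is central.

Energies remain. As a convention, what follows is electronic energy at ωB97M-V/def2-TZVP on geometries from B3LYP-D3(BJ)/def2-SVP in the gas phase wherever nothing else is named, with each barrier counted from the minimum at the reactant end of the path. Between the two minima the calculation gives a reaction energy in electronic energy between the minima at the two ends of the path at ωB97M-V/def2-TZVP//B3LYP-D3(BJ)/def2-SVP in the gas phase that comes to 46.8 kcal/mol. For the climb itself it gives a barrier in electronic energy above the minimum at the reactant end of the path at ωB97M-V/def2-TZVP//B3LYP-D3(BJ)/def2-SVP in the gas phase that comes to 73.0 kcal/mol. On the barrier: the blind forecast of 68.0 kcal/mol for the barrier in electronic energy above the minimum at the reactant end of the path at ωB97M-V/def2-TZVP//B3LYP-D3(BJ)/def2-SVP in the gas phase was 5.0 kcal/mol too low.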